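`C[S@:3](=[O:1])[CH:7]1CCC(C#N)(C#N)C[CH2:9]1`

The bonds to make and break are H9-O1, H9-C9 and C7-S3, and you find them in this reaction: `C[S@:3](=[O:1])[CH:7]1CCC(C#N)(C#N)C[CH2:9]1>>C[S:3][OH:1].N#CC1(C#N)CC[CH:7]=[CH:9]C1`. As drawn, from left to right, this step is a sulfoxide syn elimination. What is the reactant? You are looking at a six-membered carbon ring that carries one sulfoxide group. C7 is the ring carbon bonded to sulfur, and it bears one hydrogen. S3 bears a methyl group and C7, has a double bond to O1, and is drawn as a stereocentre. C9 is a ring methylene next to C7, and H9 is one of its two hydrogens. The ring atom across from C7 bears two cyano groups. Now, what changes? H9-C9 breaks and H9-O1 forms, and you can see that this hands a hydrogen from a ring carbon to the oxygen on sulfur. C7-S3 breaks as well, C9-C7 rises to a double bond, and S3-O1 drops to a single bond. What do you have on the product side? You have two molecules: a six-membered ring with a new double bond, where C7 and C9 each bear one hydrogen, and a small molecule in which S3 bears the methyl group and O1, with the former H9 now on O1. Both barriers start from the reactant at its lowest located minimum; B3LYP-D3(BJ)/def2-SVP is the level of geometries, harmonic frequencies and energies alike; the gas is ideal, 1 atm, 298.15 K; in this class one molecule passes through the saddle point. The Gibbs free energy of activation is the electronic barrier plus the changes in zero-point energy and thermal enthalpy, plus the entropy term, which is minus the temperature times the change in entropy. This step shows 25.8 kcal/mol as electronic barrier and 21.1 kcal/mol in free energy, hence a correction of -4.7 kcal/mol. The entropy term alone comes to -0.6 kcal/mol: a single molecule keeps its translation and nearly all its rotation on the way to the saddle point. 127 steps of the class are counted: their median correction is -4.1 kcal/mol, and four of five run from -5.0 kcal/mol to -3.4 kcal/mol; this step's correction lies inside that range. The electronic barrier of a further step, lowered by 4.1 kcal/mol, estimates the barrier in free energy; the margin, 0.9 kcal/mol, was enough for at least four in five counted steps. What the median correction gives here, 21.7 kcal/mol, misses the computed 21.1 kcal/mol by 0.6 kcal/mol: inside the margin. On the same geometries the more reliable ωB97M-V/def2-TZVP gives this step an electronic barrier of 36.6 kcal/mol.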